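As drawn in `O=c1o[cH:9][c:3](C(F)(F)F)[cH:1][cH:4]1.c1coc([C:7]#[CH:6])c1>>O=C1O[C@H:9]2[C:3](C(F)(F)F)=[CH:1][C@@H:4]1[CH:6]=[C:7]2c1ccco1`, a trifluoromethyl group stands on C3 of the pyrone, directly beside the reacting atom C9, and a furan ring stands on C7 of the alkyne, itself a reacting atom.

As drawn, from left to right, this step is a Diels-Alder reaction of a 2-pyrone with an alkyne.

The pyrone is a six-membered ring of five carbons and one oxygen. Its carbonyl carbon is bonded to the ring oxygen on one side and to C4 on the other. The two reacting ring atoms, C9 and C4, lie at the ends of the four-carbon run C9, C3, C1, C4. C9 bears one hydrogen and is bonded to the ring oxygen; C4 bears one hydrogen and is bonded to the carbonyl carbon. C1, between C3 and C4, also bears one hydrogen. The alkyne has a hydrogen on its terminal carbon C6, and its other carbon, C7, is bonded to the furan ring at the carbon next to the furan oxygen.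

Two bonds form: C4-C6 joins the hydrogen-bearing end of the alkyne to the carbon beside the carbonyl, and C9-C7 joins the furan-bearing alkyne carbon to the carbon beside the ring oxygen. With the pyrone written in alternating bonds, C3-C9 and C4-C1 each drop to a single bond, and C1-C3 rises to a double bond. C6-C7, triple in the alkyne, is a double bond in the product.

New in the product `O=C1O[C@@H:9]2[C:7](c3ccco3)=[CH:6][C@H:4]1[CH:1]=[C:3]2C(F)(F)F` is a six-membered carbon ring, C9, C3, C1, C4, C6, C7, spanned between C4 and C9 by the retained ring oxygen and carbonyl group. C9 and C4 are now bridgeheads that each keep their hydrogen, and the trifluoromethyl group and the furan ring stand on C3 and C7, both bonded to C9.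

Geometries from B3LYP-D3(BJ)/def2-SVP; on them electronic energies in the gas phase, barriers from the separated molecules.

Between B3LYP/def2-SVP and B3LYP-D3(BJ)/def2-SVP this step's barrier moves by -9.9 kcal/mol: from 25.8 kcal/mol to 15.9 kcal/mol.

Of its class 77 steps are computed alike: for them that move has a median of -10.0 kcal/mol, and eight of ten lie between -11.0 kcal/mol and -8.9 kcal/mol: this step lies inside that span.

In eight of ten or more of these steps the class's median, added to the barrier at B3LYP/def2-SVP, gave the barrier at B3LYP-D3(BJ)/def2-SVP to within 1.1 kcal/mol: on a next step of the class computed alike allow for that much.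

For this step too the sum came within the allowance: 15.8 kcal/mol, 0.1 kcal/mol from its barrier at B3LYP-D3(BJ)/def2-SVP; taken as it is, the barrier at B3LYP/def2-SVP misses that at B3LYP-D3(BJ)/def2-SVP by 9.9 kcal/mol; this step is one of the 77 steps counted.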